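At the reactant end of the path, before any bond has started to change, there are two molecules, and the drawn reaction shows what becomes of them: `CS(=O)(=O)[N:1]=[N+:2]=[N-:9].CC(C)(C)OC[C:6]#[CH:7]>>CC(C)(C)OC[c:6]1[n:9][n:2][n:1](S(C)(=O)=O)[cH:7]1`. The step drawn here, read from left to right, is a 1,3-dipolar cycloaddition of an azide to an alkyne.

What is the azide? It is `CS(=O)(=O)[N:1]=[N+:2]=[N-:9]`, an open chain of three nitrogens. N1 carries a methanesulfonyl group through its sulfur atom, and that sulfur holds a methyl group and two oxygens. N1 is drawn with a double bond to N2, and N2 with a double bond to N9. N2 bears the formal plus charge and N9 the formal minus charge. N9 carries no substituent.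

What is the alkyne? It is `[CH:7]#[C:6]COC(C)(C)C`, whose triple bond joins C6 and C7. C7 stands at the end of the chain and carries one hydrogen. C6 carries a methylene group, the methylene group is bonded to an oxygen, and that oxygen carries a tert-butyl group.

Which new bonds appear? Two bonds form. The new bond N1-C7 joins the nitrogen bearing the methanesulfonyl group to the carbon bearing hydrogen. The new bond N9-C6 joins the bare end of the azide chain to the carbon bearing the methylene group.

Does anything break? As drawn, nothing breaks: every link of the two molecules is still present in the product. Three links already present do change, N1-N2 and N2-N9, drawn double in the azide, and C7-C6, drawn triple in the alkyne. Each of these ends as a bond of the aromatic ring.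

What stands at the product end? It is `CC(C)(C)OC[c:6]1[cH:7][n:1](S(C)(=O)=O)[n:2][n:9]1`, a five-membered ring of three nitrogens and two carbons. Going round it, the atoms run C6, N9, N2, N1, C7 and back to C6.

Where do the groups end up? The methanesulfonyl group stays on N1, the hydrogen on C7, and the methylene group with its oxygen and tert-butyl group on C6. C7 stands between the two substituted ring atoms, N1 and C6. N2 and N9 carry no substituent.

Energies are electronic, at B3LYP-D3(BJ)/def2-SVP in the gas phase, counted from the complex of the two partners; how far a bond has come means the share made of its change in Wiberg bond order between the path's two ends. The barrier comes to 24.0 kcal/mol, the reaction energy to -58.7 kcal/mol. The saddle point in numbers: N1-C7 2.18 Å (bond order 0.27) and N9-C6 2.20 Å (bond order 0.29). 22%: so far, on the mean, the two forming bonds have come at the saddle point; over 145 steps of the class, computed alike, the median is 22%, and the middle eight tenths run from 21% to 24%: this step lies at that median. Cut in two at their median reaction energy, -66.6 kcal/mol, these steps part so: the more downhill half has its saddle points at a median of 21%, the other half at 22%: in this class the two halves do not part clearly; this step is of the less downhill half. Three classes, computed alike and ordered by their median reaction energies, each with that median and, behind it, the median of how far the bonds have come at its saddle points: this step's class, 145 steps: -66.6 kcal/mol, 22%; a [3,3]-sigmatropic rearrangement of an allylic imidate to an amide (the Overman type), 90 steps: -19.1 kcal/mol, 45%; a [1,5]-sigmatropic hydrogen shift, 508 steps: -3.4 kcal/mol, 49%.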